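The bonds to be made in `CC[C:8](=[CH2:2])[CH:5]=[O:9].C1C[CH:3]=[CH:1]O1>>CC[C:8]1=[CH:5][O:9][C@@H:3]2CCO[C@@H:1]2[CH2:2]1` are C2-C1 and O9-C3, and three double bonds of the reactants end as single bonds. The step drawn here, read from left to right, is a hetero-Diels-Alder reaction of a heterodiene with an alkene. The molecule `[CH2:2]=[C:8]([CH:5]=[O:9])CC` is an unsaturated aldehyde. Its reacting chain starts at the carbonyl oxygen O9 and passes through the aldehyde carbon C5, which bears one hydrogen, to C8, which bears the ethyl group; it ends at C2, a methylene end. The partner `[CH:3]1=[CH:1]OCC1` is a five-membered ring that holds one oxygen atom and one double bond, C1-C3. C1 is bonded directly to the ring oxygen and bears one hydrogen, while C3 is bonded to a ring methylene group and also bears one hydrogen. The two remaining ring carbons are methylene groups and keep all their bonds. C2 joins C1 through the new bond C2-C1, and O9 joins C3 through the new bond O9-C3. C2-C8 drops to a single bond, C5-O9 drops to a single bond, and C1-C3 drops to a single bond. C8-C5 rises to a double bond. At the saddle point the reacting atoms form a ring of six atoms, and the transition state is endo. The product `CC[C:8]1=[CH:5][O:9][C@@H:3]2CCO[C@@H:1]2[CH2:2]1` holds a new six-membered ring with one oxygen atom, fused to the five-membered ring along C1-C3. C1 now bears C2 and the ring oxygen, C3 now bears O9, and both are drawn as stereocentres. Geometries from B3LYP-D3(BJ)/def2-SVP; on them electronic energies in the gas phase, barriers from the separated molecules. From B3LYP-D3(BJ)/def2-SVP to B3LYP-D3(BJ)/def2-TZVP this step's barrier goes from 21.2 kcal/mol to 25.5 kcal/mol: by +4.3 kcal/mol. Its class, 153 steps computed alike, has a median of +3.8 kcal/mol for that change, with eight of ten from +3.0 kcal/mol to +4.5 kcal/mol: this step lies inside that span. What to allow for on a next step of this class computed alike: 0.8 kcal/mol around the barrier at B3LYP-D3(BJ)/def2-SVP with the class's median added, as in eight of ten or more of these steps. For this step too the sum came within the allowance: 25.0 kcal/mol, 0.5 kcal/mol from its barrier at B3LYP-D3(BJ)/def2-TZVP; without the median added the miss is 4.3 kcal/mol; this step is itself among the 153 steps counted.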